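The forecaster could see the structures, the bonds that change, the level and the medium. It could see no number of the calculation. The reaction as drawn is `O=[C:3]([N:4]=[N+:6]=[N-:1])[CH2:8]COc1ccccc1>>[N:1]#[N:6].O=[C:3]=[N:4][CH2:8]COc1ccccc1`.

As drawn, from left to right, this step is a Curtius rearrangement.

What do the structures show? On the left C3 carries the carbonyl oxygen and is joined to C8 and to N4. N4, N6 and N1 form a chain of three nitrogens. C8 is a methylene, and one further carbon links it to a phenoxy group. On the right C8 sits on N4, and N1 and N6 leave as dinitrogen. So C8-N4 forms, while C8-C3 and N4-N6 break. C3-N4 rises to a double bond, and N6-N1 rises to a triple bond.

What might one reason from this alone? The forecaster reasoned that C8 should migrate from C3 to N4 as N4-N6 broke, all in one step. It pictured C8 partly bonded to both C3 and N4 at the saddle point. It reasoned that the ether oxygen and the ring should be too remote to push the migration. The forecaster expected a barrier typical of a primary alkyl group in this kind of step. It reasoned that the loss of dinitrogen should be strongly driven and that the migration should still need considerable reorganization.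

What should the saddle point look like? The forecaster expected C8-C3 to be stretched beyond a normal single bond and still unbroken. It expected C8-N4 to be still long. The forecaster reasoned that the break at nitrogen should lead and that the migration should lag only slightly. It judged that both partial bonds should be of intermediate length, so the transition state should sit midway along the path.

How high is the barrier? Energies are given in electronic energy at PBE0-D3(BJ)/def2-TZVP//B3LYP-D3(BJ)/def2-SVP in the gas phase, unless something else is named, and a barrier is counted from the reactant at its lowest located minimum. For the whole step, the calculation has a -44.6 kcal/mol reaction energy in electronic energy between the separate, relaxed molecules of the two sides at PBE0-D3(BJ)/def2-TZVP//B3LYP-D3(BJ)/def2-SVP in the gas phase. Crossing the saddle point takes a barrier in electronic energy above the reactant at its lowest located minimum at PBE0-D3(BJ)/def2-TZVP//B3LYP-D3(BJ)/def2-SVP in the gas phase that comes to 35.1 kcal/mol. The blind forecast of 28.0 kcal/mol for the barrier in electronic energy above the reactant at its lowest located minimum at PBE0-D3(BJ)/def2-TZVP//B3LYP-D3(BJ)/def2-SVP in the gas phase was 7.1 kcal/mol too low.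

How long are the bonds at C8? The optimised saddle point has C8-N4 at 2.18 Å at the transition state. The forecast of 2.05 Å for C8-N4 was 0.13 Å too short, which counts as a hit. For the bond that C8 leaves, the structures have C8-C3 at 1.51 Å at the reactant end of the path and then C8-C3 at 1.59 Å at the transition state. The forecast of 1.85 Å for C8-C3 was 0.26 Å too long.

And the bond to the leaving nitrogen? Here the computed path has N4-N6 at 1.24 Å at the reactant end of the path and then N4-N6 at 1.83 Å at the transition state.

What do the electrons show at that point? Bond orders are Wiberg bond orders in the IAO basis and charges are IAO charges, at B3LYP-D3(BJ)/def2-SVP. The transition state carries a bond order of 0.17 for C8-N4 at the transition state, a bond order of 0.78 for C8-C3 and a bond order of 0.45 for N4-N6. The bond order of N4-N6 at the transition state, 0.45, is smaller than that of C8-C3, 0.78. The two remaining bonds show a bond order of 1.46 for C3-N4 at the transition state and a bond order of 2.89 for N6-N1. On the nitrogen that departs with N1, the calculation has 0.36 e on N6 at the reactant end of the path and then 0.13 e on N6 at the transition state. Its neighbour has -0.32 e on N4 at the reactant end of the path and then -0.24 e on N4 at the transition state.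

Where on the path does the saddle point lie? The motion across it has a single imaginary frequency of 513i cm-1. Of the stretching of the three forming and breaking bonds in the imaginary mode, N4-N6 makes up 74%. C8-N4 has made 16% of its change in bond order at the transition state; C8-C3 has made 21% of its change in bond order; N4-N6 has made 69% of its change in bond order. So the migration lags further behind the break at nitrogen than the forecaster expected. On average the three forming and breaking bonds stand at 35% of their change in bond order. The same structure has a synchronicity of 0.52 at the transition state. Along the path N4-N6 changes before C8-N4, and along the path N4-N6 changes before C8-C3. Along the path the bonds change in one stage. The blind forecast that the transition state would be central does not hold: the saddle point is early. With the geometries unchanged, a better level, ωB97M-V/def2-TZVP, gives this step a barrier of 27.1 kcal/mol and a reaction energy of -54.4 kcal/mol.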